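At one end of `COc1ccc(-c2ccc3ncnc([NH:1][C@H]4C[CH2:4][N:3]([C:6]([c:2]5ccco5)=[O:5])[CH2:7]4)c3c2)cn1`, molecule A, a methoxy group sits on a pyridine ring, beside the ring nitrogen. The pyridine is bonded to the benzene half of a quinazoline, and the pyrimidine half of that quinazoline carries an amino nitrogen bearing H1. This nitrogen leads to a ring carbon of a pyrrolidine, whose own nitrogen, N3, lies between C4 and C7 and is bonded to the carbonyl carbon C6; C6 holds O5 and, through C2, a furan ring.

At one end of `COc1ccc(N2CC[CH2:11][N:10]([C:8]([c:13]3c4c(o[n:12]3)CCCCC4)=[O:14])[CH2:9]C2)cc1`, molecule B, a methoxy group sits on a benzene ring, and the position opposite carries a nitrogen of a diazepane ring. The other ring nitrogen, N10, lies between C11 and C9 and is bonded to the carbonyl carbon C8. C8 holds O14 and, through C13, an isoxazole, with a saturated carbocycle fused to the isoxazole on the edge away from N12.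

Each shows a rotation around the carbon-nitrogen bond in a tertiary amide. In both drawings the carbonyl carbon stands between an aromatic ring containing oxygen and a ring nitrogen flanked by two methylene groups. Both geometries and energies were computed with OrbMol v2, which is a neural network potential. The differences at the moving part lie in the rings: the nitrogen belongs to a pyrrolidine in one drawing and a diazepane in the other, and the aromatic carbon on the carbonyl has the ring oxygen as neighbour in the furan but N12 as neighbour in the isoxazole. Molecule A alone carries an amino hydrogen, H1, on a substituent of the amide ring.

Molecule A comes first. In the form it leaves C4 of molecule A stands on the side of O5, and in the form it reaches C7 does. Barriers count from the starting form, in gas-phase electronic energy. The path passes over a barrier of 14.4 kcal/mol for molecule A and a barrier of 11.7 kcal/mol for the way back of molecule A. One starting conformer of each molecule was followed. The step of molecule A ends 2.7 kcal/mol above its start. C6-N3 of molecule A moves from 1.38 Å through 1.43 Å at the saddle point to 1.37 Å, and C6-O5 of molecule A is 1.22 Å at all three points. In the form it leaves the dihedral angle O5-C6-N3-C4 of molecule A is about -10°, at the transition state 59°, in the form it reaches about 155°, and at the saddle point the torsion angle O5-C6-N3-C7 of molecule A comes to -57°; it is about -140° in the form it leaves and about 5° in the form it reaches. At the transition state both groups on N3 of molecule A lean toward O5, one on each face of the carbonyl plane, and the angle sum at N3 of molecule A reads about 330° in the transition state, against 343° in the form it leaves and 352° in the form it reaches. The distance H1···O5 of molecule A moves from 2.9 Å through 2.1 Å at the saddle to 3.6 Å. The group joined through C6-C2 of molecule A turns as well, and at the saddle point C6-C2 of molecule A comes to 1.46 Å; it is 1.48 Å in the form it leaves and 1.48 Å in the form it reaches. OrbMol v2 approximates ωB97M-V/def2-TZVPD.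

The same reading then applies to the second drawing, which passes through a saddle point 19.8 kcal/mol above the start for molecule B. The end of molecule B lies at 0.9 kcal/mol against the start, which counts as level. C11 and C9 of molecule B trade places: C11 is on the side of O14 in the form it leaves, C9 in the form it reaches. C8-N10 of molecule B reads 1.42 Å at the transition state, against 1.35 Å in the form it leaves and 1.35 Å in the form it reaches, and C8-O14 of molecule B is 1.22 Å in the form it leaves, 1.21 Å at the saddle point and 1.22 Å in the form it reaches. At the saddle point the torsion angle O14-C8-N10-C11 of molecule B comes to 64°; it is about 5° in the form it leaves and about 180° in the form it reaches, and the dihedral angle O14-C8-N10-C9 of molecule B goes from about 180° in the form it leaves to -63° in the transition state and to about 0° in the form it reaches. At the saddle point both groups on N10 of molecule B lean toward O14, one on each face of the carbonyl plane, and the sum of the three bond angles at N10 of molecule B is 360° in the form it leaves, about 335° at the saddle and 360° in the form it reaches. A turn about C8-C13 of molecule B comes with the motion, and in the form it leaves the twist about C8-C13 (zero when flat) of molecule B is about 55°, at the saddle point about 5°, in the form it reaches about 50°. Each molecule has one located transition state here, and more may exist.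

The two paths can now be set side by side. From molecule A to molecule B the barrier goes up by 5.4 kcal/mol. The ring around the nitrogen, the aromatic ring on the carbonyl carbon and the amino hydrogen all differ between the two drawings. These are different molecules, so a gap in barrier need not come from the axis alone.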